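On the diazo side, `COC(=O)[CH:1]=[N+:5]=[N-:6]`, C1 carries one hydrogen and a methyl ester group, bonded through the carbonyl carbon. C1 is double-bonded to N5, and N5 is double-bonded to the terminal N6, with a positive formal charge drawn on N5 and a negative one on N6. On the imine side, `C/[N:8]=[CH:2]/CCC#N`, N8 carries a methyl group. C2 carries one hydrogen and a chain of two methylene groups that ends in a cyano group, and C2 and N8 share a double bond. The product as drawn is `COC(=O)[C@H:1]1[N:5]=[N:6][N:8](C)[C@H:2]1CCC#N`.

The step drawn here, read from left to right, is a 1,3-dipolar cycloaddition of a diazo compound to an imine.

Two bonds form between the two molecules. C1-C2 joins the carbon bearing the ester to the imine carbon, and N6-N8 joins the terminal nitrogen of the diazo unit to the imine nitrogen. The carbon end of one molecule meets the carbon of the other, and the nitrogen end meets the nitrogen. No bond breaks as drawn, and every atom of both molecules stays in the product. C1-N5 drops to a single bond, and C2-N8 drops to a single bond. N5 and N6 are joined by a double bond in both drawings.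

What is new in the product is the ring of C1, N5, N6, N8 and C2, which carries no formal charges. C1 now bears the ester and its hydrogen, C2 bears the cyano-ended chain and its hydrogen, and N8 bears its methyl group. C1 and C2 are each drawn with a defined configuration. The ester and cyano groups are drawn unchanged.

Counted from the separated molecules: electronic energies, gas phase, geometries from B3LYP-D3(BJ)/def2-SVP throughout. At B3LYP-D3(BJ)/def2-SVP this step's barrier is 19.6 kcal/mol, at B3LYP-D3(BJ)/def2-TZVP 22.9 kcal/mol: a move by +3.3 kcal/mol. That move has a median of +3.3 kcal/mol in its class (54 steps computed alike) and runs from +2.3 kcal/mol to +4.9 kcal/mol in eight of ten: this step lies inside that span. In eight of ten or more of these steps the class's median, added to the barrier at B3LYP-D3(BJ)/def2-SVP, gave the barrier at B3LYP-D3(BJ)/def2-TZVP to within 1.6 kcal/mol: on a next step of the class computed alike allow for that much. For this step too the sum came within the allowance: 22.9 kcal/mol, 0.0 kcal/mol from its barrier at B3LYP-D3(BJ)/def2-TZVP; with nothing added the two barriers lie 3.3 kcal/mol apart; this step is one of the 54 steps counted.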